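Look at `c1ccc([N-:7][N+:4]#[CH:5])cc1.c1csc([C:3]#[CH:8])c1>>c1ccc(-[n:7]2[n:4][cH:5][c:3](-c3cccs3)[cH:8]2)cc1` and ask what sits on the reacting atoms. N7 carries a phenyl ring and the formal negative charge, and its neighbour N4 carries the formal positive charge. C5, at the other end of that chain, bears only a hydrogen. On the second molecule, C3 carries a thiophene ring, joined through the ring carbon next to sulfur, and the terminal C8 bears a hydrogen. Which bonds must form? Two bonds form, C5-C3 and N7-C8. The atoms N7, N4, C5, C3 and C8 end up in one five-membered ring.

The step drawn here, read from left to right, is a 1,3-dipolar cycloaddition of a nitrile imine to an alkyne.

From the structures alone, what would you expect? The forecaster reasoned that this pairing was the less favoured sense, with C5 going to the substituted carbon C3 and N7 to the terminal C8. It expected the thienyl group on C3 to sit near C5 and add some cost. Little distortion would be needed in the dipole, and the alkyne should need only mild bending. The forecaster concluded that the dipole was reactive enough to carry it over that cost. And the whole step? It should run downhill because a high-energy dipole and an alkyne pi bond would give way to two sigma bonds and an aromatic ring. The forecaster assumed that the phenyl and thienyl groups would stay conjugated with the new ring.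

So how high is the climb? The setting, unless another is named: electronic energy, ωB97M-V/def2-TZVP//B3LYP-D3(BJ)/def2-SVP, the gas phase, with a barrier measured from the separated molecules. The calculation arrives at a barrier that comes to 9.3 kcal/mol in electronic energy above the separated molecules at ωB97M-V/def2-TZVP//B3LYP-D3(BJ)/def2-SVP in the gas phase. The blind forecast of 14.0 kcal/mol for the barrier in electronic energy above the separated molecules at ωB97M-V/def2-TZVP//B3LYP-D3(BJ)/def2-SVP in the gas phase came out 4.7 kcal/mol too high.

That is one number for this saddle point, and you can quote others. What happens as you walk away from the bare electronic energy? The barrier, counted from the separated molecules, moves by 0.6 kcal/mol when electronic energy with zero-point energy takes the place of electronic energy at B3LYP-D3(BJ)/def2-SVP in the gas phase: the two values count as about the same. And one rung further on? The barrier, counted from the separated molecules, moves by 0.4 kcal/mol when enthalpy takes the place of electronic energy at B3LYP-D3(BJ)/def2-SVP in the gas phase: the two values count as about the same. At the next rung the climb comes out as a barrier that comes to 21.5 kcal/mol in free energy (harmonic, 1 atm) above the separated molecules at ωB97M-V/def2-TZVP//B3LYP-D3(BJ)/def2-SVP in the gas phase.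

What about the soft vibrations? The treatment of low modes after Grimme places each vibration's entropy between that of a harmonic oscillator and that of a free rotor, the softer the vibration, the closer to the rotor, while zero-point energy and enthalpy stay harmonic. With that treatment you arrive at a barrier that comes to 23.3 kcal/mol in free energy (low modes after Grimme, 1 atm) above the separated molecules at ωB97M-V/def2-TZVP//B3LYP-D3(BJ)/def2-SVP in the gas phase.

One choice remains, the standard state. The harmonic route ends on a barrier that comes to 19.6 kcal/mol in free energy (harmonic, 1 M) above the separated molecules at ωB97M-V/def2-TZVP//B3LYP-D3(BJ)/def2-SVP in the gas phase. The route after Grimme ends on a barrier that comes to 21.4 kcal/mol in free energy (low modes after Grimme, 1 M) above the separated molecules at ωB97M-V/def2-TZVP//B3LYP-D3(BJ)/def2-SVP in the gas phase.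

Where does the step lead? The path ends on a -104.3 kcal/mol reaction energy in electronic energy between the minima at the two ends of the path at ωB97M-V/def2-TZVP//B3LYP-D3(BJ)/def2-SVP in the gas phase. You also have a -100.0 kcal/mol reaction energy in electronic energy between the minima at the two ends of the path at B3LYP-D3(BJ)/def2-SVP in the gas phase. Finally there is a -109.8 kcal/mol reaction energy in electronic energy between the separate, relaxed molecules of the two sides at ωB97M-V/def2-TZVP//B3LYP-D3(BJ)/def2-SVP in the gas phase. The blind forecast of -72.0 kcal/mol for the reaction energy in electronic energy between the separate, relaxed molecules of the two sides at ωB97M-V/def2-TZVP//B3LYP-D3(BJ)/def2-SVP in the gas phase came out 37.8 kcal/mol too high.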